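`[CH:7]#[N+:4][NH-:2].C[C:9](C1CCCC1)=[CH2:1]`

Five atoms make up the ring in which the bonds change: C7, N4 and N2 from one molecule, C9 and C1 from the other. The reaction as drawn is `[CH:7]#[N+:4][NH-:2].C[C:9](C1CCCC1)=[CH2:1]>>C[C@:9]1(C2CCCC2)[CH:7]=[N:4][NH:2][CH2:1]1`. The step drawn here, read from left to right, is a 1,3-dipolar cycloaddition of a nitrile imine to an alkene.

One molecule, `[CH:7]#[N+:4][NH-:2]`, is a chain of three heavy atoms. C7 carries one hydrogen and is triple-bonded to N4, N4 bears the positive formal charge, and N2 carries one hydrogen and the negative formal charge. The other molecule, `C[C:9](C1CCCC1)=[CH2:1]`, has its double bond between C9 and the methylene end C1, and C9 also bears a methyl group and a cyclopentyl ring.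

Each new bond joins an end of the chain to an end of the double bond. Two bonds form, C7-C9 and N2-C1, and N4 takes on no new partner. The ring of the product, `C[C@:9]1(C2CCCC2)[CH:7]=[N:4][NH:2][CH2:1]1`, runs from C9 to C7, N4, N2, C1 and back to C9. C9-C1 drops to a single bond, and C7-N4 is drawn triple on the left and double on the right. The product carries no formal charges.

Two conventions go with the numbers that come next. Unless something else is named, an energy here is an electronic energy at B3LYP-D3(BJ)/def2-SVP in the gas phase and a barrier is counted from the complex of the two partners. The bond orders are of Wiberg's kind, in the IAO basis.

How far apart do C7 and C9, and N2 and C1, stand on the way up? Once 26% of the stretch of the path in which the bonds change lies behind, the electronic energy at B3LYP-D3(BJ)/def2-SVP in the gas phase has come to 14.2 kcal/mol above the complex of the two partners; C7-C9 measures 2.37 Å (bond order 0.19), N2-C1 measures 2.46 Å (0.18).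

Where does the transition state lie? The transition state is reached at 32% of the stretch of the path in which the bonds change.

How far have the bond changes come there? Judged by how far the bond changes have come at the transition state, 25% on average (under 40% early, over 60% late), the transition state is early; the per cent of the stretch says where it lies on the way, which is another measure.

How high does the transition state stand? The climb comes out as a barrier of 14.5 kcal/mol in electronic energy above the complex of the two partners at B3LYP-D3(BJ)/def2-SVP in the gas phase. Beside it stands a barrier of 16.1 kcal/mol in electronic energy above the complex of the two partners at ωB97M-V/def2-TZVP//B3LYP-D3(BJ)/def2-SVP in the gas phase.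

Along the path the bonds change in one stage. How far apart do the atoms of C7-C9 and N2-C1 stand on the other side of the transition state? Once 96% of the stretch of the path in which the bonds change lies behind, the electronic energy at B3LYP-D3(BJ)/def2-SVP in the gas phase has come to 36.4 kcal/mol below the complex of the two partners; C7-C9 measures 1.60 Å (bond order 0.94), N2-C1 measures 1.72 Å (0.90).

From the point at 96% of that stretch the energy has 16.9 kcal/mol yet to fall to the minimum at the product end of the path. For the step as drawn, the calculation gives a -53.3 kcal/mol reaction energy in electronic energy between the minima at the two ends of the path at B3LYP-D3(BJ)/def2-SVP in the gas phase.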